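Study notes, two reactions side by side. The first reaction, as drawn: `C=[C:11]([N:12]=[C:8](C)C)[C:6](=C)O>>C=[C-:11][N+:12](=[C:8](C)C)[C:6](=C)O`. The second reaction, as drawn: `[CH2:10]=[CH2:3].C=N[C:1](=O)[CH2:7]C>>C=N[C:1](=O)[CH2:3][CH2:10][CH2:7]C`. Which of the two has the higher barrier, the shift of a carbon from one atom to its neighbour inside a single molecule or the insertion of ethene into a carbon-carbon bond, and does the answer stay the same from electronic energy to free energy?

Start with the single molecule: `C=[C:11]([N:12]=[C:8](C)C)[C:6](=C)O`. Two neighbouring carbons, C6 and C11, are joined by a single bond. C6 bears a hydroxyl group and a methylene end on a double bond. C11 bears a methylene end on a double bond too, and its third neighbour is N12. N12 is double-bonded to C8, and C8 carries two methyl groups. Every atom is drawn neutral, and N12 has two carbon neighbours, C11 and C8.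

Now the product side: `C=[C-:11][N+:12](=[C:8](C)C)[C:6](=C)O`. C6-C11 breaks and C6-N12 forms, in the same step. C6 keeps its hydroxyl group and its methylene end, and what changes is its partner: a carbon neighbour gives way to a nitrogen neighbour. N12 now has three carbon neighbours, C6, C8 and C11, and bears a formal plus charge. C11 keeps its methylene end and its bond to N12, and it bears a formal minus charge with two neighbours left. Read along the product, the connection runs methylene end, C11, N12, then C6 on one branch and C8 on the other. C8-N12 is drawn double on both sides, and the two methyl groups on C8 are the same in both drawings. One neutral molecule goes in and one comes out, with the same atoms in a new connection and a pair of opposite formal charges on neighbouring atoms that was absent at the start.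

Now the two molecules of the other drawing. `[CH2:10]=[CH2:3]` is ethene: C3 and C10, two methylene carbons joined by a double bond. The other molecule is `C=N[C:1](=O)[CH2:7]C`. There C1 is a carbonyl carbon with three neighbours: the carbonyl oxygen, a nitrogen and C7. That nitrogen is double-bonded to a methylene end. C7 is a methylene carbon that carries a methyl group, so an ethyl group hangs on C1.

The product is `C=N[C:1](=O)[CH2:3][CH2:10][CH2:7]C`. C7-C1 breaks. C3-C1 forms and C10-C7 forms, in the same step, and C3-C10 drops to a single bond. That makes two bonds formed and one broken, with one double bond reduced to a single bond. At the transition state the reacting atoms C1, C3, C10 and C7 form a ring of four atoms; the drawn product has no ring. The ethene carbons now stand between C1 and C7, and the chain from the carbonyl carbon runs C1, C3, C10, C7, then the methyl group: five carbons in a row where the other molecule had three. The carbonyl oxygen and the nitrogen with its methylene end stay on C1 as drawn, and no atom carries a formal charge on either side of the arrow. What is new is two methylene groups in the chain, and two molecules have become one.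

Side by side now. Each reaction breaks one carbon-carbon single bond. Each ends as one molecule. Each keeps a carbon-nitrogen double bond in its drawn product, and each has an oxygen whose bonds stay as drawn: a hydroxyl oxygen in the first reaction, a carbonyl oxygen in the second. Then the differences. The first reaction forms one new bond, from carbon to nitrogen; the second reaction forms two, both between carbons. The first reaction makes a pair of formal charges, and the second reaction makes none. The first reaction moves a group already in the molecule; the second reaction brings in new atoms and uses up a carbon-carbon double bond.

Counting what goes in, two molecules go into the second reaction, one into the first reaction; in neither is a hydrogen among the atoms whose bonds form or break. The drawings above differ in much else besides.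

The level is ωB97M-V/def2-TZVP on geometries from B3LYP-D3(BJ)/def2-SVP in the gas phase throughout; the first reaction's barriers are counted from the minimum at the reactant end of the path, the second's from the separated molecules. A frequency calculation at B3LYP-D3(BJ)/def2-SVP gives the zero-point and thermal terms; the temperature is 298.15 K.

The first reaction's barrier in kcal/mol: electronic energy 89.3; with zero-point energy 86.3; enthalpy 86.3; free energy (harmonic, 1 atm) 87.2; free energy (low modes after Grimme, 1 M) 86.6.

The barrier of the second reaction, kind by kind, in kcal/mol: 74.8 (electronic energy), 76.1 (with zero-point energy), 74.8 (enthalpy), 88.2 (free energy, harmonic, 1 atm), 85.9 (free energy, low modes after Grimme, 1 M).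

Moving the standard state from 1 atm to 1 M lowers the free-energy barrier by 1.9 kcal/mol at 298.15 K (RT ln 24.46) where two molecules become one saddle point, as in the second reaction, and leaves it as it is where one species goes in, as in the first reaction. Apart from the standard state, the last step moves the first reaction's barrier by -0.6 and the second's by -0.4 kcal/mol: the low modes' treatment after Grimme.

Setting the shift in the single molecule beside the ring of four atoms in the ethene insertion, with zero-point energy the first reaction's barrier changes by -3.0 and the second reaction's by +1.3 kcal/mol: the lower step, by 4.3 kcal/mol, is the first reaction's. For the carbon shift and the ethene insertion, in electronic energy the first reaction's barrier is the higher by 14.5 kcal/mol; in free energy (low modes after Grimme, 1 M) the two lie within 1.0 kcal/mol of each other: the gap has closed to within that mark.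

One of the pair is a single molecule that rearranges, the other is two molecules that end in one chain. The gap between the two barriers, the first reaction's less the second's, is +14.5 kcal/mol in electronic energy and +0.7 kcal/mol in free energy (low modes after Grimme, 1 M): a change by -13.8 kcal/mol, made up of -4.3 from zero-point energy, +1.3 from the step to enthalpy, -12.5 from the step to free energy and +1.7 kcal/mol from the last step. No step moves the gap as far as the step to free energy; the step to free energy and the last step pull against each other.

Holding the two drawings next to each other, from enthalpy to free energy (harmonic, 1 atm) the second reaction's barrier shifts by +13.4 and the first reaction's by +0.9 kcal/mol; 12.5 kcal/mol lies between the two steps, and the higher one is the second reaction's.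

The C6-C11 break and the new C6-N12 bond belong to one molecule, which is still one structure at its saddle point. Of the first reaction's step of +0.9 kcal/mol from enthalpy to free energy (harmonic, 1 atm), translation gives 0.0, rotation +0.1, the vibrations +0.8 kcal/mol. Ethene and the other molecule are two molecules that are one structure at the saddle point, where C3-C1 and C10-C7 are the bonds that form. The second reaction: translation +10.5, rotation +4.2, vibrations -1.3 kcal/mol: together the step of +13.4 kcal/mol from enthalpy to free energy (harmonic, 1 atm). Across the one molecule and the two, of the two steps from enthalpy to free energy, the motion of whole molecules (translation and rotation) gives +14.7 in the second reaction and +0.1 kcal/mol in the first reaction: in the second reaction the vibrations give back a part of what the lost motion costs.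

In this pair, with ethene and its companion on one side and the lone rearranging molecule on the other, the step from enthalpy to free energy is the higher for the reaction from two molecules, as in 100 of 100 pairs of this kind. At the saddle point the two partners are one structure: what were free motions of two whole molecules are vibrations of one; that costs entropy, and so free energy at 298.15 K.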